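`Cc1cccc([C:9]#[N+:6][S-:8])c1.C[C:1]#[CH:2]`

C9 of `Cc1cccc([C:9]#[N+:6][S-:8])c1` carries a phenyl ring with a methyl group meta to the point of attachment, and it is tied by a triple bond to N6. N6 bears the formal positive charge, and the chain ends in S8, a bare sulfur with the formal negative charge. In `C[C:1]#[CH:2]` the triple bond joins C1, which carries a methyl group, to C2, which carries a hydrogen. That methyl group is the one thing that tells the two alkyne carbons apart.

Which bonds can form? C9 and S8 are the two ends of the chain, and each must bond to one alkyne carbon. Two pairings exist. On the substituted carbon at carbon path, C9-C1 and S8-C2 form: `Cc1cccc([C:9]#[N+:6][S-:8])c1.C[C:1]#[CH:2]>>Cc1cccc(-[c:9]2[n:6][s:8][cH:2][c:1]2C)c1`. On the substituted carbon at sulfur path, C9-C2 and S8-C1 form: `Cc1cccc([C:9]#[N+:6][S-:8])c1.C[C:1]#[CH:2]>>Cc1cccc(-[c:9]2[n:6][s:8][c:1](C)[cH:2]2)c1`. Either way a ring of five atoms closes, giving `Cc1cccc(-[c:9]2[n:6][s:8][cH:2][c:1]2C)c1` or `Cc1cccc(-[c:9]2[cH:2][c:1](C)[s:8][n:6]2)c1`. In the first product the methyl-bearing carbon stands next to C9, and in the second it stands next to S8.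

Which pairing should have the lower barrier? From the structures one would expect the carbon end of the chain to be electrophilic and the sulfur end to be nucleophilic. The forecaster reasoned that propyne would be the richer partner. It reasoned that the filled orbital of propyne would lean toward C2, and that C9 should pair with C2. That would leave S8 to bond to C1. The forecaster argued that the methyl group would be better placed on the carbon going to sulfur. The forecaster expected that the substituted carbon at sulfur path would have the lower barrier. It judged that one methyl group would be a weak perturbation of the reaction.

Barriers are counted from the separated molecules; unless something else is named they are given in electronic energy, in the gas phase, at ωB97M-V/def2-TZVP//B3LYP-D3(BJ)/def2-SVP. The blind forecast that the substituted carbon at sulfur path would have the lower barrier holds: the barrier in electronic energy above the separated molecules at ωB97M-V/def2-TZVP//B3LYP-D3(BJ)/def2-SVP in the gas phase on the substituted carbon at carbon path, 13.6 kcal/mol, is higher than that on the substituted carbon at sulfur path, 12.3 kcal/mol. As for the size of the gap, the blind forecast of 1.5 kcal/mol for the gap by which the substituted carbon at sulfur path would lie below the other, both barriers taken in electronic energy above the separated molecules at ωB97M-V/def2-TZVP//B3LYP-D3(BJ)/def2-SVP in the gas phase, came out 0.2 kcal/mol too large, which counts as a hit.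

Next come the saddle points themselves. By bond order is meant the Wiberg bond order in the IAO basis, at B3LYP-D3(BJ)/def2-SVP.

Take the substituted carbon at carbon path first. The calculation has C9-C1 at 2.32 Å and S8-C2 at 2.65 Å at the transition state of the substituted carbon at carbon path. C9-C1 has made 19% of its change in bond order, and S8-C2 has made 22% of its change in bond order. S8-C2 and C9-C1 are about equally far along at the transition state of the substituted carbon at carbon path.

Now the other pairing, with its own two forming bonds. The optimised structure has C9-C2 at 2.24 Å and S8-C1 at 2.83 Å at the transition state of the substituted carbon at sulfur path. C9-C2 has made 21% of its change in bond order, and S8-C1 has made 17% of its change in bond order.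

How do the two saddle points sit along their paths? The transition state is early in both paths.

What do the two barriers say when set side by side? The substituted carbon at sulfur path is favoured over the substituted carbon at carbon path, of the paths computed. Put as a gap, the barrier in electronic energy above the separated molecules at ωB97M-V/def2-TZVP//B3LYP-D3(BJ)/def2-SVP in the gas phase of the substituted carbon at carbon path lies 1.3 kcal/mol above that of the substituted carbon at sulfur path.

How do the two products compare with the starting molecules? The reaction energy in electronic energy between the separate, relaxed molecules of the two sides at ωB97M-V/def2-TZVP//B3LYP-D3(BJ)/def2-SVP in the gas phase on the substituted carbon at sulfur path, -84.8 kcal/mol, is lower than that on the substituted carbon at carbon path, -83.1 kcal/mol.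

Then there is a second pair of barriers to set beside these. In the calculation, the barrier in electronic energy above the separated molecules at B3LYP-D3(BJ)/def2-SVP in the gas phase on the substituted carbon at sulfur path, 8.1 kcal/mol, is lower than that on the substituted carbon at carbon path, 10.1 kcal/mol.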